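`C1C[C:6]([CH3:2])=[C:7]([C:5](C2CC2)=[O:8])C1>>C1C[C:6](=[CH2:2])/[C:7](=[C:5](/C2CC2)[OH:8])C1`

`Clc1cccc([C:5]([C:7]2=[C:6]([CH3:2])CCC2)=[O:8])c1>>Clc1cccc(/[C:5](=[C:7]2\CCC[C:6]2=[CH2:2])[OH:8])c1`

As drawn, from left to right, either reaction is a [1,5] sigmatropic shift of hydrogen from a methyl group, cis to the carbonyl group, to the oxygen of an enone or enal, giving a dienol.

The cyclopropyl member and the 3-chlorophenyl member share one core: an all-carbon, five-membered ring with a methyl group and an acyl group on the two carbons of its double bond. That ring double bond joins C6 and C7. C6 carries the methyl carbon C2, and H2 is one of the hydrogens of this methyl group. C7 carries the carbonyl carbon C5, which is double-bonded to O8. In both reactions H2-C2 breaks and H2-O8 forms. In the same step, C2-C6 rises to a double bond, C6-C7 drops to a single bond, C7-C5 rises to a double bond and C5-O8 drops to a single bond. The remaining ring carbons are methylene groups, and no bond to them changes in the drawing. The one group that differs stands on C5, a reacting atom: it is a cyclopropyl group in the cyclopropyl member and a 3-chlorophenyl group in the 3-chlorophenyl member. The bond from C5 to this group is drawn alike on both sides of each reaction. The chlorine of the 3-chlorophenyl member sits meta to the ring carbon bonded to C5. Each product is a dienol with a hydroxyl group on C5 and exocyclic double bonds at C6 and C7 of the intact ring.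

The geometries come from B3LYP-D3(BJ)/def2-SVP for both levels; no lower barrier is named where the two lie within 1.0 kcal/mol; all barriers here are electronic energies in the gas phase; the two barriers have the same kind of zero: the reactant at its lowest located minimum.

The cyclopropyl member comes to a barrier of 29.6 kcal/mol at B3LYP-D3(BJ)/def2-SVP, the 3-chlorophenyl member to one of 28.4 kcal/mol; the 3-chlorophenyl member's is the lower by 1.2 kcal/mol.

The cyclopropyl member's barrier stands at 30.9 kcal/mol and the 3-chlorophenyl member's at 30.1 kcal/mol at B3LYP-D3(BJ)/def2-TZVP; at 0.8 kcal/mol apart the two are too close to call.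

The cyclopropyl member's barrier moves by +1.3 kcal/mol from B3LYP-D3(BJ)/def2-SVP to B3LYP-D3(BJ)/def2-TZVP, the 3-chlorophenyl member's by +1.7 kcal/mol; with its sign, as the 3-chlorophenyl member's barrier less the cyclopropyl member's, the gap reads -1.2 kcal/mol and then -0.8 kcal/mol: a move of 0.4 kcal/mol.

Across 199 counted pairs of 138 reactions in this class, 1.3 kcal/mol is the median size of a barrier's move and 0.2 kcal/mol that of a gap's; eight of ten gaps move by 0.5 kcal/mol or less; of the 77 pairs with a called gap at B3LYP-D3(BJ)/def2-SVP the order is the same at B3LYP-D3(BJ)/def2-TZVP for 59, the other way round for none and too close to call for 18; this pair is one of those counted.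

Turning to a further pair of the class, carry the gap over from B3LYP-D3(BJ)/def2-SVP to B3LYP-D3(BJ)/def2-TZVP unchanged and allow 0.5 kcal/mol, which covers eight cases of ten; against a gap's 0.2 kcal/mol, a barrier's own median move is 1.3 kcal/mol: twice as much or more; what is counted is what the change of level does to a pair's gap, not the error of either level.

This pair's gap moves by 0.4 kcal/mol, within the allowance of 0.5 kcal/mol; the 3-chlorophenyl member has the lower barrier at B3LYP-D3(BJ)/def2-SVP; at B3LYP-D3(BJ)/def2-TZVP the two are too close to call.

How often such an estimate holds was counted on some computed cases of the class; for further cases it may hold less often.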